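`C[S:4]C(F)(F)F.O=[N+]([O-])c1cccc([C:6](=[O:9])[O:8][OH:5])c1`

The bonds to account for are S4-O5, H5-O9, O5-H5, O5-O8, O8-C6 and C6-O9, and they all belong to this reaction: `C[S:4]C(F)(F)F.O=[N+]([O-])c1cccc([C:6](=[O:9])[O:8][OH:5])c1>>C[S@@:4](C(F)(F)F)=[O:5].O=[N+]([O-])c1cccc([C:6]([OH:9])=[O:8])c1`. On the left stand two partners. One is the sulfide `C[S:4]C(F)(F)F`, where S4 has two neighbours, a methyl group and a trifluoromethyl group. The other is the peroxy acid `[O:9]=[C:6]([O:8][OH:5])c1cccc([N+](=O)[O-])c1`, a benzene ring with a nitro group and, meta to it, the carbonyl carbon C6. Read along the chain from there: C6 carries O9 as its carbonyl oxygen and O8 as a single-bonded oxygen, O8 is tied to O5, and O5 holds H5.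

Now the right-hand side. The sulfoxide `C[S@:4](=[O:5])C(F)(F)F` has O5 on S4, so S4 has three neighbours and S4-O5 forms. O5 has left the acid, so O5-O8 breaks. O5 carries no hydrogen in the product, so O5-H5 breaks as well. H5 stays in the acid part: in `[O:8]=[C:6]([OH:9])c1cccc([N+](=O)[O-])c1` it stands on O9, so H5-O9 forms. That leaves the carboxyl group to read. O9 began as the carbonyl oxygen and ends as the hydroxyl oxygen, so C6-O9 drops to a single bond. O8 began as the single-bonded oxygen and ends as the carbonyl oxygen, so O8-C6 rises to a double bond. C6 keeps both its oxygens, and they trade roles. The ring, the nitro group and the two groups on S4 stay as drawn, and the product is drawn with a defined configuration at S4. Two bonds form, two break and two change order, all in the same step, across one saddle point. The question now is how high that saddle point stands.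

Each number in a solvent rests on single points at the gas-phase geometries, in electronic energy at B3LYP-D3(BJ)/def2-SVP, and is set against the gas phase; the barrier is counted from the complex of the two partners; up to 0.5 kcal/mol counts as about the same. For this one step the calculation gives a barrier of 17.8 kcal/mol in the gas phase. In acetonitrile the conductor-like model lowers the barrier by 4.6 kcal/mol and SMD lowers it by 2.5 kcal/mol. In toluene the conductor-like model lowers the barrier by 2.5 kcal/mol and SMD lowers it by 1.1 kcal/mol. In the conductor-like model the barrier comes out 2.1 kcal/mol lower in acetonitrile than in toluene. By charge is meant the IAO charge. The named atoms are S4 of the sulfide and C6, O8, O9, O5 and H5 of the peroxy acid group, and at them S4-O5 and H5-O9 form, O5-H5 and O5-O8 break, O8-C6 rises to a double bond and C6-O9 drops to a single bond. At the transition state the named atoms bear 0.74 e more charge, signs aside, than at the reactant end of the path. In every 100 steps computed alike whose named atoms bear over 0.10 e more charge, signs aside, at the transition state, acetonitrile in the conductor-like model lowers the barrier in 62, raises it in 17 and leaves it about the same in 21: this step belongs to the 62 with the lower barrier; in SMD acetonitrile lowers this step's barrier.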